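In `CC[C:9]([CH:1]=[CH2:6])=[CH2:8].N#C[C:2](C#N)=[CH2:4]>>CC[C:9]1=[CH:1][CH2:6][CH2:4][C:2](C#N)(C#N)[CH2:8]1`, two bonds have to be made, C6-C4 and C8-C2. C6-C1, C9-C8 and C4-C2 each drop to a single bond, and C1-C9 rises to a double bond. As drawn, from left to right, this step is a Diels-Alder reaction. C6 and C8 are the two methylene ends of the diene `[CH2:6]=[CH:1][C:9](=[CH2:8])CC`, and C9, the carbon next to C8, carries the ethyl group. In `[CH2:4]=[C:2](C#N)C#N`, C4 is the methylene end and C2 carries both cyano groups. The drawn product `CC[C:9]1=[CH:1][CH2:6][CH2:4][C:2](C#N)(C#N)[CH2:8]1` contains a six-membered ring made up of C9, C1, C6, C4, C2 and C8, with the ethyl group on C9 and both cyano groups on C2.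

At the saddle point of this step, the reacting atoms form a ring of six atoms. That saddle point and the minima on both sides were optimised at B3LYP-D3(BJ)/def2-SVP, and every other level here is a single point on those structures. Three questions are open. How high does the saddle point stand above the separated molecules? What energy separates the two sides of the reaction? What happens to each of these numbers when the level is changed and the structures are kept?

The level is B3LYP-D3(BJ)/def2-SVP in the gas phase, the energies are given in electronic energy and a barrier is counted from the separated molecules, unless something else is named. For the saddle point, the calculation arrives at a barrier of 6.0 kcal/mol in electronic energy above the separated molecules at B3LYP-D3(BJ)/def2-SVP in the gas phase. The two sides of the reaction are separated by a reaction energy of -46.3 kcal/mol in electronic energy between the separate, relaxed molecules of the two sides at B3LYP-D3(BJ)/def2-SVP in the gas phase.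

The single points come next. On those geometries, the first of them carries a barrier of 12.3 kcal/mol in electronic energy above the separated molecules at M06-2X/def2-TZVP//B3LYP-D3(BJ)/def2-SVP in the gas phase. Between the two sides stands a reaction energy of -46.9 kcal/mol in electronic energy between the separate, relaxed molecules of the two sides at M06-2X/def2-TZVP//B3LYP-D3(BJ)/def2-SVP in the gas phase. What is the shift in the barrier against the level of the geometry? Set against B3LYP-D3(BJ)/def2-SVP, M06-2X/def2-TZVP//B3LYP-D3(BJ)/def2-SVP raises the barrier, counted from the separated molecules, by 6.3 kcal/mol; both barriers are in electronic energy in the gas phase.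

A further single point comes after that. On the same geometries, it yields a barrier of 9.9 kcal/mol in electronic energy above the separated molecules at ωB97X-D/def2-SVP//B3LYP-D3(BJ)/def2-SVP in the gas phase. The two sides now stand apart by a reaction energy of -54.5 kcal/mol in electronic energy between the separate, relaxed molecules of the two sides at ωB97X-D/def2-SVP//B3LYP-D3(BJ)/def2-SVP in the gas phase. And the shift for this pair of levels? Set against B3LYP-D3(BJ)/def2-SVP, ωB97X-D/def2-SVP//B3LYP-D3(BJ)/def2-SVP raises the barrier, counted from the separated molecules, by 3.9 kcal/mol; both barriers are in electronic energy in the gas phase.

One more level remains. On the same geometries, its single points come to a barrier of 12.6 kcal/mol in electronic energy above the separated molecules at ωB97X-D/def2-TZVP//B3LYP-D3(BJ)/def2-SVP in the gas phase. Between the two sides, the calculation has a reaction energy of -48.1 kcal/mol in electronic energy between the separate, relaxed molecules of the two sides at ωB97X-D/def2-TZVP//B3LYP-D3(BJ)/def2-SVP in the gas phase. One shift remains to be stated. Set against B3LYP-D3(BJ)/def2-SVP, ωB97X-D/def2-TZVP//B3LYP-D3(BJ)/def2-SVP raises the barrier, counted from the separated molecules, by 6.6 kcal/mol; both barriers are in electronic energy in the gas phase.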